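How high is the barrier of this step, `C=C[N:3]=[N+:6]=[N-:9].CCC(=O)/[CH:8]=[CH:7]\C>>C=C[N:3]1[N:6]=[N:9][C@H:8](C(=O)CC)[C@@H:7]1C`, and how much does that number depend on the level of theory?

Let us begin with the bonds. Two new bonds have to form, N3-C7 and N9-C8. Nothing is drawn as breaking outright, yet N3-N6 drops to a single bond, and C7-C8 drops to a single bond as well. C7 ends up joined to N3 and C8 to N9, so the product carries a ring of five atoms: N3, N6, N9, C8 and C7. N3 keeps its vinyl group, C7 its methyl group, and C8 its carbonyl group.

The step drawn here, read from left to right, is a 1,3-dipolar cycloaddition of an azide to an alkene.

The saddle point and the minima on both sides were optimised at B3LYP-D3(BJ)/def2-SVP, and every other level here is a single point on those geometries. At the saddle point the reacting atoms form a ring of five atoms, and the carbonyl group on C8 is s-cis, with its oxygen on the same side of its bond to C8 as the double bond C7-C8. The level is B3LYP-D3(BJ)/def2-SVP in the gas phase, the energies are given in electronic energy and a barrier is counted from the separated molecules, unless something else is named.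

So three questions are open. How high is the barrier at each level? What reaction energy does each level give? And how far does each level stand from the geometry's own?

At the geometry's own level the calculation gives a barrier of 11.0 kcal/mol above the separated molecules, in electronic energy at B3LYP-D3(BJ)/def2-SVP in the gas phase. Next in the order of names comes a barrier of 18.5 kcal/mol above the separated molecules, in electronic energy at B3LYP/def2-SVP//B3LYP-D3(BJ)/def2-SVP in the gas phase. The other basis set brings a barrier of 17.6 kcal/mol above the separated molecules, in electronic energy at B3LYP/6-31G(d)//B3LYP-D3(BJ)/def2-SVP in the gas phase. Moving on to another functional, we meet a barrier of 14.2 kcal/mol above the separated molecules, in electronic energy at PBE0-D3(BJ)/def2-TZVP//B3LYP-D3(BJ)/def2-SVP in the gas phase. The last of the five levels yields a barrier of 17.0 kcal/mol above the separated molecules, in electronic energy at ωB97M-V/def2-TZVP//B3LYP-D3(BJ)/def2-SVP in the gas phase.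

Now the far end of the path, taken in the same order. The step starts with a reaction energy of -27.4 kcal/mol between the separate, relaxed molecules of the two sides, in electronic energy at B3LYP-D3(BJ)/def2-SVP in the gas phase. Then we have a reaction energy of -19.8 kcal/mol between the separate, relaxed molecules of the two sides, in electronic energy at B3LYP/def2-SVP//B3LYP-D3(BJ)/def2-SVP in the gas phase. The other basis set brings a reaction energy of -21.0 kcal/mol between the separate, relaxed molecules of the two sides, in electronic energy at B3LYP/6-31G(d)//B3LYP-D3(BJ)/def2-SVP in the gas phase. After it stands a reaction energy of -30.9 kcal/mol between the separate, relaxed molecules of the two sides, in electronic energy at PBE0-D3(BJ)/def2-TZVP//B3LYP-D3(BJ)/def2-SVP in the gas phase. The list closes with a reaction energy of -31.4 kcal/mol between the separate, relaxed molecules of the two sides, in electronic energy at ωB97M-V/def2-TZVP//B3LYP-D3(BJ)/def2-SVP in the gas phase.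

That leaves the distances from the geometry's own level, and the dispersion term has its own entry here: at B3LYP-D3(BJ)/def2-SVP, in electronic energy, the D3(BJ) dispersion term lowers the barrier, counted from the separated molecules, by 7.5 kcal/mol. For the level with the other basis set, from B3LYP-D3(BJ)/def2-SVP to B3LYP/6-31G(d)//B3LYP-D3(BJ)/def2-SVP the barrier, counted from the separated molecules, rises by 6.6 kcal/mol (this shift includes the effect of dropping the dispersion correction); both barriers are in electronic energy in the gas phase. For the next level, from B3LYP-D3(BJ)/def2-SVP to PBE0-D3(BJ)/def2-TZVP//B3LYP-D3(BJ)/def2-SVP the barrier, counted from the separated molecules, rises by 3.2 kcal/mol; both barriers are in electronic energy in the gas phase. And for the last one, from B3LYP-D3(BJ)/def2-SVP to ωB97M-V/def2-TZVP//B3LYP-D3(BJ)/def2-SVP the barrier, counted from the separated molecules, rises by 6.0 kcal/mol; both barriers are in electronic energy in the gas phase.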